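Bonds to make and break, read off `C=C[N:4]=[N+:3]=[N-:7].CC[C:2]#[C:8]C(=O)OC>>C=C[n:4]1[n:3][n:7][c:2](CC)[c:8]1C(=O)OC`. The step drawn here, read from left to right, is a 1,3-dipolar cycloaddition of an azide to an alkyne. Two bonds form: N4-C8 and N7-C2. Nothing breaks outright. Note to self: N3-N4, N3-N7 and C8-C2 also belong on the list of changes, but each pair of atoms stays bonded, and only the bond order changes, downward in each case.

The azide is a chain of three nitrogens. N4 is the substituted end and carries the vinyl group, an unlabelled two-carbon unit with its own carbon-carbon double bond, still drawn in the product. N3 is the middle nitrogen, with a formal plus charge, double-bonded to both neighbours as drawn. N7 is the bare end, with a formal minus charge and N3 as its only neighbour.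

The alkyne is internal: C2 and C8 share a triple bond, and neither carries a hydrogen. C2 bears an ethyl group. C8 bears the methyl ester group, attached through its carbonyl carbon. The two ends of each molecule differ, so the pairing needs reading with care: the vinyl-bearing N4 goes to the ester-bearing C8, and the bare N7 goes to the ethyl-bearing C2. N3 picks up no new bond.

The product has a new five-membered ring of three nitrogens and two carbons, closed by N4-C8 and N7-C2, with no formal charge drawn on any ring atom.

Counted from the separated molecules: electronic energies, gas phase, geometries from B3LYP-D3(BJ)/def2-SVP throughout. This step's barrier is 20.7 kcal/mol at M06-2X/def2-TZVP and 18.1 kcal/mol at ωB97M-V/def2-TZVP: it moves by -2.6 kcal/mol. Among the 131 steps of its class computed alike the median move is -2.7 kcal/mol; between -3.2 kcal/mol and -2.3 kcal/mol lie eight of ten: this step lies inside that span. In eight of ten or more of these steps the class's median, added to the barrier at M06-2X/def2-TZVP, gave the barrier at ωB97M-V/def2-TZVP to within 0.5 kcal/mol: on a next step of the class computed alike allow for that much. On this step itself 20.7 kcal/mol with the median added gives 18.0 kcal/mol, 0.1 kcal/mol from the 18.1 kcal/mol at ωB97M-V/def2-TZVP: within that allowance; taken as it is, the barrier at M06-2X/def2-TZVP misses that at ωB97M-V/def2-TZVP by 2.6 kcal/mol; this step is not among the 131 steps counted.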